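The bonds to make and break are read off `C[S@@:6]([CH2:4][CH3:1])=[N:2]S(=O)(=O)c1cccc(Cl)c1>>[CH2:1]=[CH2:4].C[S:6][NH:2]S(=O)(=O)c1cccc(Cl)c1`: H1-N2 forms, H1-C1 breaks, C4-S6 breaks. As drawn, from left to right, this step is a syn elimination of a sulfilimine over five centres, the nitrogen taking the beta hydrogen, giving an alkene and a sulfenamide.

Reactant notes. S6 carries three groups: a methyl group, an ethyl group attached through C4, and N2 through a bond drawn double. S6 is a stereocentre as drawn, and neither S6 nor N2 has a formal charge in the drawing. In the ethyl group, C4 is the methylene carbon, with two hydrogens, and C1 is the terminal methyl carbon, with H1 and two further hydrogens. Seen from S6, C4 is the alpha carbon, C1 is the beta carbon and H1 is a beta hydrogen. N2 has one substituent besides S6, an arylsulfonyl group: a sulfur with two oxo oxygens and a benzene ring, and that ring has a chlorine meta to the sulfur. N2 has no hydrogen in the reactant.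

Worth tracing the connected atoms by hand: N2 to S6, S6 to C4, C4 to C1, C1 to H1. The two ends of that chain, N2 and H1, share no bond in the reactant.

New in the products: C1-C4 rises to a double bond, giving ethene, with two hydrogens on each of C1 and C4. N2 now bears the former H1, S6 and the sulfonyl group. S6 now bears the methyl group and N2, through a bond drawn single.

Both barriers count from the reactant at its lowest located minimum, at B3LYP-D3(BJ)/def2-SVP, with geometries and harmonic frequencies of that level, as an ideal gas at 298.15 K and 1 atm; in this class one molecule passes through the saddle point. A free energy of activation holds more than the electronic barrier: the changes in zero-point energy and thermal enthalpy, and the entropy change times minus the temperature. This step's barrier is 23.0 kcal/mol in electronic energy and 19.7 kcal/mol in free energy: a correction of -3.3 kcal/mol. Over 95 counted steps of the class: a median correction of -3.6 kcal/mol, -4.2 kcal/mol to -3.1 kcal/mol for four in five; this step's correction lies inside that range. On a further step of the class take 3.6 kcal/mol off the electronic barrier and keep a margin of 0.6 kcal/mol: that held in at least four of five counted steps. What the median correction gives here, 19.4 kcal/mol, misses the computed 19.7 kcal/mol by 0.3 kcal/mol: inside the margin. B3LYP-D3(BJ)/def2-SVP puts this step's electronic barrier too low: on the same geometries ωB97M-V/def2-TZVP gives 34.6 kcal/mol.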